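Notes to self on one step, drawn with its labels: `C=CC[N:8]=[N+:3]=[N-:1].C[C:6](C)=[CH:5]CC#N>>C=CC[N:8]1[N:3]=[N:1][C@@H:5](CC#N)[C:6]1(C)C`.

At first sight of the structures the forecaster thought that the two new bonds need not form at the same pace. As drawn, from left to right, this step is a 1,3-dipolar cycloaddition of an azide to an alkene. Partner A is `C=CC[N:8]=[N+:3]=[N-:1]`, which bears N1, N3 and N8, and partner B is `C[C:6](C)=[CH:5]CC#N`, which bears C5 and C6.

Reading the drawing before anything else. C6 carries two methyl groups. C5 carries one hydrogen and a methylene that leads to the cyano group. N8 carries the allyl group, N3 sits in the middle of the nitrogen chain with the formal plus charge, and N1 is the free end with the formal minus charge. Two bonds form, N8-C6 and N1-C5, and a five-membered ring closes from N8, N3, N1, C5 and C6. C6-C5 drops to a single bond, and so does N8-N3. In the product C6 is bonded to N8, C5 and the two methyl groups, and C5 is a stereocentre.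

Now the forecaster's reasoning, kept short. The forecaster pictured partner B as electron-rich and as encumbered at C6 by its two methyl groups. It reasoned that the electrophilic end N1 would pair with C5 as the more nucleophilic alkene carbon. That pairing should make N1-C5 the shorter forming bond at the transition state. N8-C6 should stay noticeably longer, since the two methyl groups were expected to hold it back.

For the barrier the forecaster reasoned that partner A would have to bend and that partner B would have to lose its pi bond. The methyl groups on C6 were thought to add to that climb. They should also make partner B slightly more nucleophilic, though the forecaster judged that effect the weaker one. As for the look of the transition state, the forecaster judged that the forming bonds would still be long next to the product but substantially developed. It concluded that the transition state would be central.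

Now the calculation, starting with the geometry. The optimised transition state has an N8-C6 distance of 2.17 Å at the transition state. The forecast of 2.40 Å for N8-C6 proved 0.23 Å too long. The other forming bond comes in with an N1-C5 distance of 2.14 Å. The forecast of 2.15 Å for N1-C5 proved 0.01 Å too long, which counts as a hit. For scale, the product has an N8-C6 distance of 1.48 Å at the product end of the path and an N1-C5 distance of 1.48 Å.

How far have the bonds come by then? By bond order is meant the Wiberg bond order in the IAO basis, by charge the IAO charge, at B3LYP-D3(BJ)/def2-SVP. Along the path the bonds change in one stage. The bonds of the two partners that give ground stand at a bond order of 1.49 for C6-C5 at the transition state, a bond order of 1.45 for N8-N3 and a bond order of 2.04 for N3-N1. The two new bonds carry a bond order of 0.29 for N8-C6 and a bond order of 0.36 for N1-C5. In terms of progress, N8-C6 has covered 31% of the way to its product bond order, and N1-C5 has covered 37% of the way to its product bond order. The two forming bonds have made 34% of their change in bond order on average, with a synchronicity of 0.92 at the transition state. On the look of the transition state, the blind forecast that the transition state would be central does not hold: the transition state is early.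

Energies next. Unless something else is named, barriers are counted from the separated molecules and given in electronic energy, in the gas phase, at ωB97X-D/def2-TZVP//B3LYP-D3(BJ)/def2-SVP. What does it cost to bring the two molecules into that geometry? Partner A needs 21.9 kcal/mol of electronic energy to distort partner A into its transition-state shape at B3LYP-D3(BJ)/def2-SVP in the gas phase. Partner B needs 9.8 kcal/mol of electronic energy to distort partner B into its transition-state shape at B3LYP-D3(BJ)/def2-SVP in the gas phase. Against these costs stands an electronic interaction energy of -20.2 kcal/mol between the two distorted partners at the transition state at B3LYP-D3(BJ)/def2-SVP in the gas phase.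

A look at the orbitals and the charge before the barrier itself. One side of the pair brings the HOMO of partner A at -7.1 eV at B3LYP-D3(BJ)/def2-SVP and the LUMO of partner A at -0.8 eV at B3LYP-D3(BJ)/def2-SVP. The other side brings the HOMO of partner B at -7.1 eV at B3LYP-D3(BJ)/def2-SVP and the LUMO of partner B at -0.1 eV at B3LYP-D3(BJ)/def2-SVP. The gap from the HOMO of partner A to the LUMO of partner B at B3LYP-D3(BJ)/def2-SVP, 7.0 eV, is larger than the gap from the HOMO of partner B to the LUMO of partner A at B3LYP-D3(BJ)/def2-SVP, 6.3 eV. As for the charge between the two, partner A has taken up 0.08 e of charge at the transition state, and partner B has given up 0.08 e of charge at the transition state.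

Last, the energy of the step. From one side of the drawing to the other the calculation has a reaction energy of -30.8 kcal/mol in electronic energy between the separate, relaxed molecules of the two sides at ωB97X-D/def2-TZVP//B3LYP-D3(BJ)/def2-SVP in the gas phase. The climb comes out at the geometry's own method as an 11.6 kcal/mol barrier in electronic energy above the separated molecules at B3LYP-D3(BJ)/def2-SVP in the gas phase. The climb that counts for these notes is a 21.9 kcal/mol barrier in electronic energy above the separated molecules at ωB97X-D/def2-TZVP//B3LYP-D3(BJ)/def2-SVP in the gas phase. The blind forecast of 22.5 kcal/mol for the barrier in electronic energy above the separated molecules at ωB97X-D/def2-TZVP//B3LYP-D3(BJ)/def2-SVP in the gas phase proved 0.6 kcal/mol too high, which counts as a hit.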